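`C[C:7]1(C)[S:8][CH:4]=[CH:9][CH:6]=[C:5]1C1CC1`

Two methyl groups sit on C7, and a cyclopropyl group sits on C5, right next to it. I write the step out: `C[C:7]1(C)[S:8][CH:4]=[CH:9][CH:6]=[C:5]1C1CC1>>C[C:7](C)=[C:5](C1CC1)/[CH:6]=[CH:9]\[CH:4]=[S:8]`. S8 links C7 to C4. C4, C9 and C6 each carry one hydrogen. C7 is the saturated ring carbon. The ring of the reactant has six atoms. Drawn double in that ring are C5-C6 and C9-C4.

As drawn, from left to right, this step is a six-electron ring opening of a 2H-thiopyran, in which the bond from sulfur to the saturated ring carbon breaks, to an open-chain thiocarbonyl compound with a cis middle double bond.

Now the bookkeeping, one bond at a time. S8-C7 breaks. S8-C4 rises to a double bond. C7-C5 rises to a double bond. C6-C9 rises to a double bond. C5-C6 drops to a single bond. C9-C4 drops to a single bond. The methyl groups stay on C7 in the drawing, and the cyclopropyl group stays on C5.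

Next comes the blind forecast. The forecaster reasoned that the new carbon-carbon double bond would be good, but that a carbon-sulfur double bond would be a poor exchange for a carbon-sulfur single bond plus a ring. The open form should lie above the closed form in electronic energy. Since the step would run uphill, the transition state should resemble the product and should come late. The forecaster pictured bond breaking and pi reorganisation in one concerted twist of the ring. That motion should give a path in one stage. An easy ring opening would be the baseline for the barrier. The thiocarbonyl end should raise it, while the methyl groups and the cyclopropyl group should lower it.

I turn to the calculation now. I fix the terms: the level is B3LYP-D3(BJ)/def2-SVP in the gas phase, the energies are given in electronic energy and a barrier is counted from the minimum at the reactant end of the path, unless something else is named. Bonds need their terms too: charges are IAO charges and bond orders are Wiberg bond orders in the IAO basis.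

Where does the transition state lie? 66% of the stretch of the path in which the bonds change lies before the transition state. I look at S8-C7 there: once 66% of the stretch of the path in which the bonds change lies behind, the electronic energy at B3LYP-D3(BJ)/def2-SVP in the gas phase has come to 23.8 kcal/mol above the minimum at the reactant end of the path; S8-C7 measures 2.68 Å (bond order 0.26).

How high is the climb? The calculation gives a barrier of 32.1 kcal/mol at ωB97M-V/def2-TZVP//B3LYP-D3(BJ)/def2-SVP in the gas phase, in electronic energy, above the minimum at the reactant end of the path. On the path's own terms, I get a barrier of 23.8 kcal/mol at B3LYP-D3(BJ)/def2-SVP in the gas phase, in electronic energy, above the minimum at the reactant end of the path. The blind forecast of 30.0 kcal/mol for the barrier in electronic energy above the minimum at the reactant end of the path at B3LYP-D3(BJ)/def2-SVP in the gas phase proved 6.2 kcal/mol too high.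

As for its place, the blind forecast that the transition state would be late holds: judged by how far the bond change has come at the transition state, 76% (under 40% early, over 60% late), the transition state is late; the per cent of the stretch says where it lies on the way, which is another measure. The blind forecast that the path would run in one stage holds: the path has a single stage.

I go on to S8-C7 once more: once 98% of the stretch of the path in which the bonds change lies behind, the electronic energy at B3LYP-D3(BJ)/def2-SVP in the gas phase has come to 22.3 kcal/mol above the minimum at the reactant end of the path; S8-C7 measures 2.99 Å (bond order 0.09). The point at 98% of that stretch is not the path's end: its energy stands 2.5 kcal/mol above the minimum at the product end of the path. The step carries a 19.8 kcal/mol reaction energy at B3LYP-D3(BJ)/def2-SVP in the gas phase, in electronic energy, between the minima at the two ends of the path.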